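`C/[C:2](=[N:6]\c1ccco1)[O:7][c:9]1ccccc1`

A methyl group on C2, a furan ring on N6 and a phenyl ring joined through C9 to O7: that is what sits at the reacting atoms in `C/[C:2](=[N:6]\c1ccco1)[O:7][c:9]1ccccc1>>C[C:2]([N:6](c1ccco1)[c:9]1ccccc1)=[O:7]`. As drawn, from left to right, this step is a Chapman rearrangement.

The reactant `C/[C:2](=[N:6]\c1ccco1)[O:7][c:9]1ccccc1` is an imidate. C2 has three neighbours: the methyl carbon, O7 by a single bond and N6 by a double bond. N6 has two neighbours, C2 and the furan carbon that stands next to the ring oxygen. O7 is a bridge between C2 and C9. C9 is the phenyl carbon that carries the oxygen, and its two ring neighbours each bear a hydrogen. The phenyl ring carries no other group, and the furan ring carries none beyond the nitrogen. The furan ring has five ring atoms and the phenyl ring six.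

Four bonds change in this one step. The phenyl group passes from oxygen to nitrogen: C9-O7 breaks and C9-N6 forms, and C9 stays in its ring throughout. O7-C2 rises to a double bond. C2-N6 drops to a single bond. The methyl group and the furan ring keep their attachments to C2 and N6.

The product `C[C:2](=[O:7])[N:6]([c:9]1ccccc1)c1ccco1` is a tertiary amide. New in it are the carbon-oxygen double bond between C2 and O7 and the bond from N6 to the phenyl ring. N6 now bears three carbons, C2, C9 and the furan carbon, and O7 bears C2 alone.

Electronic energies in the gas phase, barriers from the reactant at its lowest located minimum; both levels on geometries from B3LYP-D3(BJ)/def2-SVP. At M06-2X/def2-TZVP this step's barrier is 48.1 kcal/mol, at ωB97M-V/def2-TZVP 44.2 kcal/mol: a move by -3.9 kcal/mol. Its class, 117 steps computed alike, has a median of -3.1 kcal/mol for that change, with eight of ten from -3.9 kcal/mol to -2.7 kcal/mol: this step lies at the lower edge of that span. In eight of ten or more of these steps the class's median, added to the barrier at M06-2X/def2-TZVP, gave the barrier at ωB97M-V/def2-TZVP to within 0.8 kcal/mol: on a next step of the class computed alike allow for that much. For this step too the sum came within the allowance: 45.0 kcal/mol, 0.8 kcal/mol from its barrier at ωB97M-V/def2-TZVP; without the median added the miss is 3.9 kcal/mol; this step is itself among the 117 steps counted.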